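Start with the two alkenes as drawn. In `[CH2:2]=[CH2:9]`, C2 and C9 carry hydrogens alone. In `[CH2:2]=[CH:9]COC`, C2 is still a bare methylene end, while C9 carries a methoxymethyl group in place of one hydrogen, with one methylene between the ether oxygen and C9. The partner in both reactions is the same peracid, `C[C:5](=[O:8])[O:7][OH:4]`. Its end oxygen, O4, is the atom that goes over to the alkene: C2-O4 and C9-O4 form, O4-O7 breaks, O4-H4 breaks and H4-O8 forms. C2-C9 drops to a single bond, while C5-O8 drops to a single bond and O7-C5 rises to a double bond. The change in the structure therefore stands directly on C9, an atom that gains a bond.

The forecaster reasoned that the oxygen would attack the alkene as an electrophile. It expected the methoxymethyl group to act as an alkyl group and lower the barrier. The forecaster also reasoned that the ether oxygen would pull electron density back through the methylene and cancel part of that help. The forecaster judged that a weak contact between the ether oxygen and the moving hydrogen would favour the substituted case. The forecaster concluded that the methoxymethyl member would have the lower barrier, and it expected a gap short of what a simple alkyl group would give.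

Barriers are counted from the separated molecules; unless something else is named they are given in electronic energy, in the gas phase, at ωB97M-V/def2-TZVP//B3LYP-D3(BJ)/def2-SVP. The blind forecast that the methoxymethyl member would have the lower barrier holds: the barrier in electronic energy above the separated molecules at ωB97M-V/def2-TZVP//B3LYP-D3(BJ)/def2-SVP in the gas phase for the hydrogen member, 26.4 kcal/mol, is higher than that for the methoxymethyl member, 23.7 kcal/mol. On the size of the gap, the blind forecast of 2.0 kcal/mol for the gap by which the methoxymethyl member would lie below the other, both barriers taken in electronic energy above the separated molecules at ωB97M-V/def2-TZVP//B3LYP-D3(BJ)/def2-SVP in the gas phase, came out 0.7 kcal/mol too small, which counts as a hit. In the calculation, the barrier in electronic energy above the separated molecules at ωB97M-V/def2-TZVP//B3LYP-D3(BJ)/def2-SVP in the gas phase of the methoxymethyl member lies 2.7 kcal/mol below that of the hydrogen member.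

Now the transition states. The bond orders are of Wiberg's kind, in the IAO basis, at B3LYP-D3(BJ)/def2-SVP. The bond to ask about next is C9-O4, at the carbon that carries the new group. In the optimised structures, the share of its change in bond order that C9-O4 has made at the transition state of the hydrogen member, 37%, is larger than that at the transition state of the methoxymethyl member, 31%. Its partner at the other alkene carbon is C2-O4. C2-O4 and C9-O4 are about equally far along at the transition state of the hydrogen member, and at the transition state of the methoxymethyl member, C2-O4 and C9-O4 are about equally far along. For the remaining bonds and the overall picture, the two members are about the same in the mean share of their change in bond order that the several forming and breaking bonds have made, the share of its change in bond order that C2-O4 has made, the share of its change in bond order that H4-O8 has made, the share of its change in bond order that O4-H4 has made, the share of its change in bond order that O4-O7 has made and the synchronicity, all at the transition state.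

Then the moving hydrogen, in each member on its own. At the transition state of the hydrogen member, C2-O4 is further along than H4-O8, and at the transition state of the hydrogen member, O4-H4 is less advanced than O4-O7. C2-O4 is further along than H4-O8 at the transition state of the methoxymethyl member, and at the transition state of the methoxymethyl member, O4-O7 is further along than O4-H4. The transition state is early in both members.

Next, where the step ends. Computed for the two sides as separate molecules, the reaction energy in electronic energy between the separate, relaxed molecules of the two sides at ωB97M-V/def2-TZVP//B3LYP-D3(BJ)/def2-SVP in the gas phase for the hydrogen member, -47.8 kcal/mol, is higher than that for the methoxymethyl member, -49.4 kcal/mol. One more pair of barriers remains, from the method that gave the geometries. The barrier in electronic energy above the separated molecules at B3LYP-D3(BJ)/def2-SVP in the gas phase for the hydrogen member, 16.0 kcal/mol, is higher than that for the methoxymethyl member, 12.0 kcal/mol.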